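How high is the barrier for this step, and how far does that number differ from one level of theory to the next?

Two new bonds have to be made in `Fc1ccc([C:1]#[N+:9][CH2-:3])cc1.C=[C:7]=[CH2:5]>>C=[C:7]1[CH2:3][N:9]=[C:1](c2ccc(F)cc2)[CH2:5]1`: C1-C5 and C3-C7. Let us read the drawing slowly. C1 carries the fluorophenyl ring and is joined to N9, which holds a formal positive charge. N9 is joined in turn to C3, the methylene end, which holds a formal negative charge. In the partner, C7 is the central carbon of a chain of three, and C5 is one of its ends. No bond is drawn as breaking outright, but C1-N9 drops from a triple to a double bond and C5-C7 drops to a single bond. The other double bond at C7 stays and ends up outside the ring. C1 and C3 are the ends of the chain through N9, and C5 and C7 are neighbours, so a ring closes. The ring of the product has five atoms: C1, N9, C3, C7 and C5.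

The step drawn here, read from left to right, is a 1,3-dipolar cycloaddition of a nitrile ylide to an alkene.

The saddle point between these two sides and the minima on both sides were optimised at B3LYP-D3(BJ)/def2-SVP in the gas phase. Every other level in this answer is a single point on those same structures. That leaves three open questions. How high is the saddle point above the separated molecules? What does each other level do to that height? And where does the product lie at each level?

What follows is electronic energy at B3LYP-D3(BJ)/def2-SVP in the gas phase, with each barrier counted from the separated molecules, wherever nothing else is named.

Let us take the differences between levels before the barriers themselves. Start with the dispersion term: at B3LYP-D3(BJ)/def2-SVP, in electronic energy, the D3(BJ) dispersion term lowers the barrier, counted from the separated molecules, by 5.6 kcal/mol. Three further levels remain, and we take them one at a time. For the next one, going from B3LYP-D3(BJ)/def2-SVP to M06-2X/def2-TZVP//B3LYP-D3(BJ)/def2-SVP, in electronic energy in the gas phase, raises the barrier, counted from the separated molecules, by 3.2 kcal/mol. Then, going from B3LYP-D3(BJ)/def2-SVP to PBE0-D3(BJ)/def2-TZVP//B3LYP-D3(BJ)/def2-SVP, in electronic energy in the gas phase, moves the barrier, counted from the separated molecules, by 0.2 kcal/mol: the two values count as about the same. Last, going from B3LYP-D3(BJ)/def2-SVP to ωB97X-D/6-311+G(d,p)//B3LYP-D3(BJ)/def2-SVP, in electronic energy in the gas phase, raises the barrier, counted from the separated molecules, by 3.2 kcal/mol.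

Now for the heights themselves, in the same order of levels. One set of structures, the saddle point and the minima on both sides as optimised at B3LYP-D3(BJ)/def2-SVP, gives a barrier in electronic energy above the separated molecules in the gas phase of 6.5 kcal/mol at B3LYP-D3(BJ)/def2-SVP, 12.1 kcal/mol at B3LYP/def2-SVP, 9.7 kcal/mol at M06-2X/def2-TZVP, 6.7 kcal/mol at PBE0-D3(BJ)/def2-TZVP and 9.7 kcal/mol at ωB97X-D/6-311+G(d,p).

The remaining question concerns the product, `C=C1CN=C(c2ccc(F)cc2)C1`, set against the two reactants. The calculation gives a -82.7 kcal/mol reaction energy at B3LYP-D3(BJ)/def2-SVP in the gas phase, in electronic energy, between the separate, relaxed molecules of the two sides. Next comes a -76.3 kcal/mol reaction energy at B3LYP/def2-SVP//B3LYP-D3(BJ)/def2-SVP in the gas phase, in electronic energy, between the separate, relaxed molecules of the two sides. The single point after that brings a -84.2 kcal/mol reaction energy at M06-2X/def2-TZVP//B3LYP-D3(BJ)/def2-SVP in the gas phase, in electronic energy, between the separate, relaxed molecules of the two sides. The two remaining single points yield a -89.1 kcal/mol reaction energy at PBE0-D3(BJ)/def2-TZVP//B3LYP-D3(BJ)/def2-SVP in the gas phase, in electronic energy, between the separate, relaxed molecules of the two sides and a -88.2 kcal/mol reaction energy at ωB97X-D/6-311+G(d,p)//B3LYP-D3(BJ)/def2-SVP in the gas phase, in electronic energy, between the separate, relaxed molecules of the two sides.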